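Which bond closes in this step, how high is its barrier, and where does the step end? The reaction as drawn is `c1oc(-c2c(OC[CH:4]=[CH2:8])[c:6]c(cc2)NC(=O)C(NC(C)(C)C)=O)cn1>>N(C(C(Nc1ccc(c2[c:6]1[C@H:4](CO2)[CH2:8])-c1cnco1)=O)=O)C(C)(C)C`. What happens here is an attack of an aryl radical on an allyl group that closes a five-membered ring.

In the reactant, C6 is the aromatic carbon that carries the unpaired electron. One neighbour of C6 bears the ether oxygen, the other the nitrogen of the oxalamide chain. The oxazole ring stands on the other neighbour of the oxygen-bearing carbon. The ether oxygen is joined to a methylene group, and that methylene to C4, the inner carbon of the allyl double bond; C8 is its terminal carbon.

Which bonds change? C4-C6 forms and C8-C4 becomes single. The product holds a new five-membered ring that contains the ether oxygen. C8 stands outside that ring as a methylene carrying the unpaired electron.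

How long is the new bond at the transition state, and what has become of the double bond there? The optimised structure has C4-C6 of length 2.31 Å in the transition structure, and beside it C8-C4 at 1.35 Å in the transition state. On the left side of the reaction stands C8-C4 at 1.32 Å at the path's start. On the right side stand C4-C6 at 1.52 Å at the product end and C8-C4 at 1.49 Å at the path's product end.

How high is the climb to that transition state? Both geometries and energies rest on a neural network potential, OrbMol v2. For the energies, barriers start from the minimum at the start of the path, as gas-phase free energy (1 atm, 298 K, low modes treated after Grimme). Closing the ring carries a barrier of 4.5 kcal/mol. And where does the step end? The step comes out with a reaction energy of -31.5 kcal/mol, from one end of the path to the other. The path was followed from one starting conformer. The potential mimics ωB97M-V/def2-TZVPD.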